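The bonds to be made and broken come straight off the drawn reaction, `c1cc([C:5](COC/[CH:6]=[CH:3]/[CH:9]=[CH2:1])=[CH2:4])co1>>c1cc([C@:5]23COC[C@H:6]2[CH:3]=[CH:9][CH2:1][CH2:4]3)co1`. Two bonds form, C1-C4 and C6-C5, and no bond breaks outright. C1-C9 drops to a single bond, C3-C6 drops to a single bond, C4-C5 drops to a single bond, and C9-C3 rises to a double bond. That is the bookkeeping of a Diels-Alder closure: three double bonds go in and one comes out, with both halves sitting in the same molecule.

Let me walk along the chain the way I do with any substrate. C5 is the carbon to start from. It carries the furan ring, it is doubly bonded to C4, which is a methylene end, and it carries a methylene group leading to the ether oxygen. On the other side of that oxygen a second methylene group leads to C6. From C6 the chain runs on through C3 and C9 to C1, another methylene end. The diene is therefore C6, C3, C9 and C1, and the alkene is C5 and C4. Three atoms link C5 and C6: methylene, oxygen, methylene. Each end of the diene has an alkene carbon to bond to: C6 takes C5, and C1 takes C4.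

Now the product. C6-C5 closes a five-membered ring made of C5, the two methylene groups, the oxygen and C6. C1-C4 closes a six-membered ring of C1, C9, C3, C6, C5 and C4. The two rings share the bond between C5 and C6, and the one remaining double bond of the old chain stands between C3 and C9. C5 ends up with four carbon neighbours, one of them in the furan ring. C5 and C6 are both stereocentres in the product as drawn. The open chain has the furan as its one ring, and the product has three rings.

How high is the barrier to this closure?

No structure was relaxed in a solvent: each number there rests on single points at the gas-phase geometries and is set against the gas phase; energies are electronic, at B3LYP-D3(BJ)/def2-SVP, the barrier counted from the minimum at the reactant end of the path; 0.5 kcal/mol or less counts as about the same. In the calculation, the ring closure carries a barrier of 17.5 kcal/mol in the gas phase. In acetonitrile the conductor-like model raises the barrier by 0.2 kcal/mol and SMD leaves it unchanged to the tenth of a kcal/mol: both count as about the same as in the gas phase. The furan ring stays on C5 and the ether oxygen stays in its link in both drawn structures. In toluene the conductor-like model raises the barrier by 0.1 kcal/mol and SMD lowers it by 0.2 kcal/mol: both count as about the same as in the gas phase. Acetonitrile and toluene leave the barrier about where the other does, 0.1 kcal/mol apart, both in the conductor-like model. The charges are IAO charges. The labelled atoms are the six carbons C1, C3, C4, C5, C6 and C9 as drawn, the four of the diene and the two of the alkene; C1-C4 and C6-C5 form there, C1-C9, C3-C6 and C4-C5 drop to single bonds, and C9-C3 rises to a double bond. Signs aside, the labelled atoms bear about as much charge at the transition state as at the reactant end of the path. Take 100 steps computed alike whose labelled atoms bear about as much charge, signs aside, at the transition state: acetonitrile in the conductor-like model lowers the barrier in 46 of them, leaves it about the same in 36 and raises it in 18; this step is among the 36 with about the same barrier; in SMD acetonitrile leaves this step's barrier about the same.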